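`C=C[C:1]#[N+:4][O-:9].CO[C:7]#[CH:2]`

A vinyl group sits on C1 and a methoxy group on C7 in `C=C[C:1]#[N+:4][O-:9].CO[C:7]#[CH:2]>>C=C[c:1]1[n:4][o:9][c:7](OC)[cH:2]1`. The step drawn here, read from left to right, is a 1,3-dipolar cycloaddition of a nitrile oxide to an alkyne. The three-atom unit of the nitrile oxide `C=C[C:1]#[N+:4][O-:9]` runs from C1 through N4 to O9, with a triple bond C1-N4, a formal positive charge on N4 and a formal negative charge on O9. The alkyne `[CH:2]#[C:7]OC` has its triple bond between C7 and C2, and C2, the terminal carbon, carries a hydrogen. The product side holds one molecule, `C=C[c:1]1[cH:2][c:7](OC)[o:9][n:4]1`, an isoxazole with a five-membered ring made of C1, N4, O9, C7 and C2 and with no formal charges. Two bonds are new there: C1-C2 links the former nitrile oxide carbon to the terminal alkyne carbon, and O9-C7 links the oxygen to the alkyne carbon with the methoxy group. In a Kekulé drawing of the ring, the two former triple bonds are double bonds. For both reaction energies the reactant side's energy is taken off the product side's: a difference between the separate, relaxed molecules of the two sides; throughout this class two molecules become one; geometries, harmonic frequencies and energies are all computed at B3LYP-D3(BJ)/def2-SVP in the gas phase. This step has an electronic reaction energy of -90.2 kcal/mol; with zero-point energy it stands at -85.2 kcal/mol: a correction of +5.0 kcal/mol. Every vibration keeps some energy even at absolute zero, its zero-point energy; where two molecules join, part of their translation and rotation turns into new vibrations, which add to the product side's zero-point energy. Leaving the class aside and counting all 22,029 computed steps in which two molecules become one, none larger than 28 non-hydrogen atoms, the correction has a median of +4.5 kcal/mol, and four in five lie between +3.4 kcal/mol and +5.6 kcal/mol; for a similar step of a class not counted here: add 4.5 kcal/mol to its electronic reaction energy; margin 1.1 kcal/mol. That count is mostly of cycloadditions, though, and a whole class of any kind can lie outside its margin. Narrowed to this class (231 counted steps) the median correction is +4.7 kcal/mol and four in five fall between +3.9 kcal/mol and +5.1 kcal/mol; this step's own correction lies inside that range. To estimate the reaction energy with zero-point energy of a further step of this class, add 4.7 kcal/mol to its electronic reaction energy and allow 0.8 kcal/mol, that range's farthest reach from its median; such a margin covers the correction alone and says nothing of how accurate either reaction energy is. On this step the coarser rule gives -85.7 kcal/mol against -85.2 kcal/mol computed: 0.5 kcal/mol apart, inside the coarser rule's margin of 1.1 kcal/mol. The class's rule yields -90.2 kcal/mol plus 4.7 kcal/mol, that is -85.5 kcal/mol, and leaves 0.3 kcal/mol to the computed -85.2 kcal/mol: inside the class's margin of 0.8 kcal/mol; the nearer estimate is the class's.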